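In `CC(C)C=[C:2]=[O:5].O=[C:6]=[CH:4]C(F)(F)F>>CC(C)/C=[C:2]1\[O:5][C:6](=O)[C@H:4]1C(F)(F)F`, the bonds to make are C4-C2 and C6-O5. On the other side of the ledger, C4-C6 drops to a single bond and C2-O5 drops to a single bond. The step drawn here, read from left to right, is a [2+2] cycloaddition of two ketenes to a 4-alkylidene beta-lactone (the diketene type).

Left partner, the one with C2 and O5: a ketene whose central carbon is C2, double-bonded to O5 and to a terminal carbon that bears one hydrogen and an isopropyl group. Right partner, the one with C4 and C6: also a ketene, with C6 as its central carbon, double-bonded to an unlabelled oxygen and to C4. C4 is the terminal carbon here and bears one hydrogen and a trifluoromethyl group.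

Product: one molecule with a four-membered ring. Going round it, the order is C2, O5, C6, C4. O5 is the ring oxygen, bonded to C2 and C6. C6 is the lactone carbonyl carbon, with the unlabelled oxygen as its carbonyl oxygen. C2 carries an exocyclic double bond to the carbon with the isopropyl group, and that alkene is drawn with a defined geometry. C4 is a stereocentre as drawn, its four substituents being hydrogen, the trifluoromethyl group, C2 and C6.

By reaction energy is meant the difference between the separate, relaxed molecules of the two sides; all energies are electronic energies in the gas phase; one set of geometries, optimised at B3LYP-D3(BJ)/def2-SVP, serves both levels. For this step the calculation gives a reaction energy of -29.9 kcal/mol at B3LYP-D3(BJ)/def2-SVP and of -22.5 kcal/mol at B3LYP-D3(BJ)/def2-TZVP, a shift of +7.4 kcal/mol. In this class, with 134 steps counted, the shift has a median of +6.4 kcal/mol, eight of ten from +5.9 kcal/mol to +7.2 kcal/mol; not among those counted, this step lies over that span. On a further step of the class, the class's rule gives that step's reaction energy at B3LYP-D3(BJ)/def2-TZVP as the one at B3LYP-D3(BJ)/def2-SVP plus 6.4 kcal/mol, usually to within 0.8 kcal/mol (how far that span reaches from its median); that margin is on the change of level alone. Worked on this step, -29.9 kcal/mol plus 6.4 kcal/mol makes -23.5 kcal/mol; the value computed at B3LYP-D3(BJ)/def2-TZVP is -22.5 kcal/mol; the two values lie 1.0 kcal/mol apart, outside the margin.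

How often such an estimate holds was counted on some computed cases of the class; for further cases it may hold less often.

This step's reaction energy is better taken from ωB97M-V/def2-TZVP, which on the same geometries gives -29.0 kcal/mol.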